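`COC[CH2:4][C:5][O:9]C`

H4-C5 is the bond to be made and H4-C4 the bond to be broken in `COC[CH2:4][C:5][O:9]C>>COC/[CH:4]=[CH:5]\[O:9]C`. As drawn, from left to right, this step is a 1,2-shift of hydrogen in a singlet carbene. The reactant is an open-chain carbene. Its carbene carbon, C5, has two neighbours, C4 and O9, and bears no hydrogen. O9 belongs to a methoxy group. C4 is a methylene carbon bearing H4 and one further hydrogen, and it is joined to a second methylene carbon that carries another methoxy group. The product is an open-chain alkene with two ether oxygens. H4 passes from C4 to C5, and C4-C5 rises to a double bond. In the product, C5 bears the former H4 and the methoxy group through O9, while C4 bears one hydrogen and the methoxymethyl group. As drawn, the methoxy and methoxymethyl groups stand cis across C4-C5. The two levels differ in how the energy is computed, not in the structures: the geometries are those of B3LYP-D3(BJ)/def2-SVP; a reaction energy is the difference between the reactant and the product, each at its lowest located minimum; all energies are electronic energies in the gas phase. For this step the calculation gives a reaction energy of -40.8 kcal/mol at M06-2X/def2-TZVP and of -38.3 kcal/mol at ωB97M-V/def2-TZVP: a shift of +2.5 kcal/mol. Within the class, over 117 counted steps, the same change of level shifts the reaction energy by +2.5 kcal/mol in the median, by +1.8 kcal/mol to +3.1 kcal/mol in eight of ten; among those counted, this step lies inside that span. For a further step in this class, the estimate of the reaction energy at ωB97M-V/def2-TZVP is the value at M06-2X/def2-TZVP plus 2.5 kcal/mol, usually to within 0.7 kcal/mol (how far that span reaches from its median); it is the shift's spread that the margin measures: how near either level comes to the true value is another matter. On this step -40.8 kcal/mol plus 2.5 kcal/mol gives -38.3 kcal/mol, which is the value computed at ωB97M-V/def2-TZVP to the tenth.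

How often such an estimate holds was counted on some computed cases of the class; for further cases it may hold less often.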